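`CO[C:2](=O)[C@@:3]1(C)[CH:7]=[CH:4][C:8](c2ccccc2Cl)=[CH:5]1`

As drawn, C3 carries a methyl group and the ester group, the latter bound through its carbonyl carbon C2, and its ring neighbours are C7 and C5, each with one hydrogen. The chlorophenyl group sits on C8, which is bonded to C5 and C4. The molecule is built on a five-membered carbon ring with two double bonds. The reaction as drawn is `CO[C:2](=O)[C@@:3]1(C)[CH:7]=[CH:4][C:8](c2ccccc2Cl)=[CH:5]1>>CO[C:2](=O)[C@@H:7]1[C:3](C)=[CH:5][C:8](c2ccccc2Cl)=[CH:4]1`. C2-C3 breaks and C2-C7 forms, which moves the ester group from C3 to the neighbouring C7. C3-C5 rises to a double bond and so does C4-C8, while C7-C4 and C8-C5 each drop to a single bond. The step drawn here, read from left to right, is a [1,5]-sigmatropic shift of an acyl group around a cyclopentadiene ring.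

From the structures one would expect the ester carbon to migrate with more ease than a plain alkyl carbon. The forecaster reasoned that the carbonyl pi system could lie over the diene and take up electron density from the ring. The forecaster argued that this would stabilise the bridging carbon, and it judged the barrier on that ground. The forecaster pictured C2 roughly midway between C3 and C7 at the saddle point. It concluded that the transition state would be central. The old bond should be half broken and the new one half formed, so neither change should clearly lead. The forecaster expected a single transition state and no intermediate, so the path should run in one stage.

Turning to the calculation, what follows is electronic energy at B3LYP-D3(BJ)/def2-SVP in the gas phase wherever nothing else is named, with each barrier counted from the minimum at the reactant end of the path. Bond orders are Wiberg bond orders in the IAO basis. Taking C2-C7 and C2-C3 as the pair to watch, 26% into the stretch of the path in which the bonds change, the electronic energy at B3LYP-D3(BJ)/def2-SVP in the gas phase stands at 14.6 kcal/mol above the minimum at the reactant end of the path; C2-C7 is 2.14 Å long (bond order 0.10), C2-C3 is 1.64 Å long (0.80).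

Where does the transition state lie? The transition state lies at 52% of the stretch of the path in which the bonds change. The blind forecast that the transition state would be central holds: judged by how far the bond changes have come at the transition state, 49% on average (under 40% early, over 60% late), the transition state is central; the per cent of the stretch says where it lies on the way, which is another measure.

The climb to this saddle point comes out as a barrier of 30.1 kcal/mol in electronic energy above the minimum at the reactant end of the path at ωB97M-V/def2-TZVP//B3LYP-D3(BJ)/def2-SVP in the gas phase. The path's own energies put the climb at a barrier of 27.8 kcal/mol in electronic energy above the minimum at the reactant end of the path at B3LYP-D3(BJ)/def2-SVP in the gas phase. The blind forecast of 27.0 kcal/mol for the barrier in electronic energy above the minimum at the reactant end of the path at B3LYP-D3(BJ)/def2-SVP in the gas phase lies 0.8 kcal/mol under the calculated value and counts as a hit.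

As for the sequence, the blind forecast that the two bonds would change together along the path is left without a verdict here. On the shape of the path, the forecast that the path would run in one stage holds: along the path the bonds change in one stage.

On the descent, attention returns to C2-C7 and C2-C3: 74% into the stretch of the path in which the bonds change, the electronic energy at B3LYP-D3(BJ)/def2-SVP in the gas phase stands at 15.6 kcal/mol above the minimum at the reactant end of the path; C2-C7 is 1.66 Å long (bond order 0.78), C2-C3 is 2.11 Å long (0.12). At 74% of that stretch the path is not yet at its end: the energy there lies 19.8 kcal/mol above the minimum at the product end of the path. For the whole step the calculation gives a reaction energy of -4.2 kcal/mol in electronic energy between the minima at the two ends of the path at B3LYP-D3(BJ)/def2-SVP in the gas phase.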